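Bonds to make and break, by label, in `C[C:3](=O)[O:7]/[CH:2]=[N:5]/c1ccc(C(F)(F)F)cc1>>C[C:3](=O)[N:5](c1ccc(C(F)(F)F)cc1)[CH:2]=[O:7]`: N5-C3 is made and O7-C3 is broken. The step drawn here, read from left to right, is a Mumm rearrangement.

The molecule on the left is an open chain with one ring on it, and it is easiest to read from the methyl end. A methyl group sits on C3, and C3 also carries a carbonyl oxygen that has no label. The third neighbour of C3 is O7, so C3 is the carbon of an acetyl group joined through oxygen. O7 links on to C2, a carbon with one hydrogen, and C2 is double-bonded to N5. N5 has two neighbours in this structure: C2 and a benzene ring. That ring has six carbons, and a trifluoromethyl group stands para to the ring carbon that bears N5. The labelled atoms therefore run C3, O7, C2, N5, and the two ends of that chain are the atoms to be joined.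

Two further bonds change in the same step. C2-O7 rises to a double bond and C2-N5 drops to a single bond.

The product has a new N5-C3 bond and a new double bond between C2 and O7. N5 now bears the benzene ring, the acetyl group and a formyl group, whose carbon is C2 and whose oxygen is O7. The methyl group, the unlabelled oxygen, the benzene ring and the trifluoromethyl group are the same on both sides.

Counted from the reactant at its lowest located minimum: electronic energies, gas phase, geometries from B3LYP-D3(BJ)/def2-SVP throughout. At B3LYP-D3(BJ)/def2-SVP this step's barrier is 22.5 kcal/mol, at ωB97M-V/def2-TZVP 25.2 kcal/mol: a move by +2.7 kcal/mol. Among the 52 steps of its class computed alike the median move is +1.9 kcal/mol; between +0.8 kcal/mol and +2.8 kcal/mol lie eight of ten: this step lies inside that span. In eight of ten or more of these steps the class's median, added to the barrier at B3LYP-D3(BJ)/def2-SVP, gave the barrier at ωB97M-V/def2-TZVP to within 1.1 kcal/mol: on a next step of the class computed alike allow for that much. For this step the sum is 24.4 kcal/mol and the barrier at ωB97M-V/def2-TZVP 25.2 kcal/mol: 0.8 kcal/mol apart, within the allowance; without the median added the miss is 2.7 kcal/mol; this step is one of the 52 steps counted.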